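How far along its path does the saddle point of this step lie, and does the step go with the rest of its class?

Let us begin with what sits on the reacting atoms in `[CH:6]#[N+:4][CH2-:8].CCC[C:2]#[C:5]C>>CCC[C:2]1=[C:5](C)[CH:6]=[N:4][CH2:8]1`. C2 carries a propyl group and C5 a methyl group. These two carbons are joined to each other by a triple bond, and neither bears a hydrogen. The alkyne `CC#CCCC` is an unbranched chain of six carbons, with the triple bond between the second and the third. The other partner, `[CH:6]#[N+:4][CH2-:8]`, is a chain of three heavy atoms. C6 carries one hydrogen and C8 carries two, and no carbon group stands on either of them. N4 lies between those two carbons and is the one atom that links them. It bears the formal positive charge, and C8 bears the formal negative charge.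

The step drawn here, read from left to right, is a 1,3-dipolar cycloaddition of a nitrile ylide to an alkyne.

Now let us go through the bonds one at a time. Two new bonds form: C6-C5 and C8-C2. Each joins one end of the three-atom chain to one carbon of the triple bond. The labels fix the pairing. The hydrogen-bearing C6 bonds to the methyl-bearing C5, and the methylene end C8 bonds to the propyl-bearing C2. No bond breaks as drawn. C5-C2 is drawn triple on the left and double on the right, and the methyl group and the propyl group stay where they were. The link between C6 and its nitrogen neighbour is drawn triple in the ylide and double in the product, while N4-C8 is drawn single on both sides. The formal charges on N4 and C8 are gone in the product `CCC[C:2]1=[C:5](C)[CH:6]=[N:4][CH2:8]1`, which is neutral as drawn. Its ring has five members: C2, C5, C6, N4 and C8. Reading around that ring, C8 holds two hydrogens and is bonded to N4 and C2. C2 and C5 share the double bond, each with its group. C6 keeps its hydrogen and is doubly bonded to N4.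

Energies are electronic, at B3LYP-D3(BJ)/def2-SVP in the gas phase, counted from the complex of the two partners; how far a bond has come means the share made of its change in Wiberg bond order between the path's two ends. The barrier comes to 14.9 kcal/mol, the reaction energy to -84.2 kcal/mol. The saddle point in numbers: C6-C5 2.46 Å (bond order 0.21) and C8-C2 2.43 Å (bond order 0.22). There the two forming bonds have come 20% of their way on the mean; in its class, 207 steps computed alike, the median is 19% and eight of ten lie between 16% and 20%: this step lies at the upper edge of that span, within a point of its end. These steps split at their median reaction energy, -86.8 kcal/mol: the more downhill half has its saddle points at a median of 18%, the other half at 19%: within a point of each other: in this class the two halves do not part; this step is of the less downhill half. Three classes, computed alike and ordered by their median reaction energies, each with that median and, behind it, the median of how far the bonds have come at its saddle points: this step's own class, 207 steps: -86.8 kcal/mol, 19%; 32 steps of the kind a 1,3-dipolar cycloaddition of a nitrone to a thiocarbonyl group: -15.2 kcal/mol, 34%; 709 steps of the kind an electrocyclic ring opening of a cyclobutenone to a vinylketene: -1.0 kcal/mol, 59%. Within 3 points of the median of this step's class: there lie eight of ten or more of its steps, and so much a next step of the class has to allow for.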